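The question: for the step `C[C:3]#[N+:6][CH-:9]/[CH:5]=[C:7](/C#N)[CH3:4]>>C/[CH:3]=[N:6]/[CH:9]=[CH:5]\[C:7](C#N)=[CH2:4]`, what barrier and what reaction energy does each level of theory give on the optimised structures?

H4-C3 has to form and H4-C4 has to break. H4 starts on C4, a carbon of the methyl group on C7, and it ends on C3, which in the reactant is triply bonded to N6. Between C4 and C3 the chain runs through C7, C5, C9 and N6. The reactant has a formal positive charge on N6 and a formal negative charge on C9; the product carries no formal charges. Along the chain, drawn bonds change as well. C4-C7 rises to a double bond, C7-C5 drops to a single bond and C5-C9 rises to a double bond. N6-C3 is drawn triple in the reactant and double in the product. The cyano group stays on C7 throughout.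

As drawn, from left to right, this step is a [1,6] shift of hydrogen from a methyl group, cis to the dipole on the far carbon of the vinyl group, to the nitrile carbon of a C-vinyl nitrile ylide, giving a 2-azatriene.

The saddle point and the minima on both sides were optimised at B3LYP-D3(BJ)/def2-SVP, and every other level here is a single point on those geometries. Three questions stay open. How high is the barrier at each level? What reaction energy stands beside it? How far does each single-point barrier lie from the barrier at the geometry's own level?

The setting, unless another is named: electronic energy, B3LYP-D3(BJ)/def2-SVP, the gas phase, with a barrier measured from the minimum at the reactant end of the path. Starting from the geometry's own level, the step has an 11.9 kcal/mol barrier at B3LYP-D3(BJ)/def2-SVP in the gas phase, in electronic energy, above the minimum at the reactant end of the path.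

Going through the single points one functional after another and one basis set after another, the calculation gives a 13.4 kcal/mol barrier at M06-2X/6-31G(d)//B3LYP-D3(BJ)/def2-SVP in the gas phase, in electronic energy, above the minimum at the reactant end of the path. The next basis set brings a 13.8 kcal/mol barrier at M06-2X/6-311+G(d,p)//B3LYP-D3(BJ)/def2-SVP in the gas phase, in electronic energy, above the minimum at the reactant end of the path. The third basis set brings a 14.4 kcal/mol barrier at M06-2X/def2-TZVP//B3LYP-D3(BJ)/def2-SVP in the gas phase, in electronic energy, above the minimum at the reactant end of the path. The remaining single point, with another functional, comes to a 13.2 kcal/mol barrier at ωB97X-D/def2-TZVP//B3LYP-D3(BJ)/def2-SVP in the gas phase, in electronic energy, above the minimum at the reactant end of the path.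

Now the other end of the path. The geometry's own level has a -18.8 kcal/mol reaction energy at B3LYP-D3(BJ)/def2-SVP in the gas phase, in electronic energy, between the minima at the two ends of the path. In the same order, the single points begin with a -22.8 kcal/mol reaction energy at M06-2X/6-31G(d)//B3LYP-D3(BJ)/def2-SVP in the gas phase, in electronic energy, between the minima at the two ends of the path. Next stands a -22.9 kcal/mol reaction energy at M06-2X/6-311+G(d,p)//B3LYP-D3(BJ)/def2-SVP in the gas phase, in electronic energy, between the minima at the two ends of the path. The third basis set brings a -22.3 kcal/mol reaction energy at M06-2X/def2-TZVP//B3LYP-D3(BJ)/def2-SVP in the gas phase, in electronic energy, between the minima at the two ends of the path. The remaining single point comes to a -22.2 kcal/mol reaction energy at ωB97X-D/def2-TZVP//B3LYP-D3(BJ)/def2-SVP in the gas phase, in electronic energy, between the minima at the two ends of the path.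

What separates each single-point barrier from the barrier at the geometry's own level? For the opening basis set, from B3LYP-D3(BJ)/def2-SVP to M06-2X/6-31G(d)//B3LYP-D3(BJ)/def2-SVP the barrier, counted from the minimum at the reactant end of the path, rises by 1.5 kcal/mol; both barriers are in electronic energy in the gas phase. For the next one, from B3LYP-D3(BJ)/def2-SVP to M06-2X/6-311+G(d,p)//B3LYP-D3(BJ)/def2-SVP the barrier, counted from the minimum at the reactant end of the path, rises by 1.9 kcal/mol; both barriers are in electronic energy in the gas phase. For the third, from B3LYP-D3(BJ)/def2-SVP to M06-2X/def2-TZVP//B3LYP-D3(BJ)/def2-SVP the barrier, counted from the minimum at the reactant end of the path, rises by 2.5 kcal/mol; both barriers are in electronic energy in the gas phase. And for the remaining single point, from B3LYP-D3(BJ)/def2-SVP to ωB97X-D/def2-TZVP//B3LYP-D3(BJ)/def2-SVP the barrier, counted from the minimum at the reactant end of the path, rises by 1.3 kcal/mol; both barriers are in electronic energy in the gas phase.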